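Which bonds have to be made and which broken in `[N-:3]=[N+:9]=[O:8].Clc1ccccc1C[C:2]#[CH:1]>>Clc1ccccc1C[c:2]1[o:8][n:9][n:3][cH:1]1`, and what do the two sides look like?

Start with the bonds: O8-C2 and N3-C1 have to be made, and no pair of atoms bonded on the left comes apart. As drawn, from left to right, this step is a 1,3-dipolar cycloaddition of nitrous oxide to an alkyne. The left side has two molecules. One is nitrous oxide, `[N-:3]=[N+:9]=[O:8]`, a chain of three atoms: N9 stands in the middle with a formal positive charge, N3 at one end with a formal negative charge, and O8 at the other end. The other is the alkyne, `[CH:1]#[C:2]Cc1ccccc1Cl`, with its triple bond between C1 and C2. C1 is the terminal carbon and carries a hydrogen. C2 carries a methylene group, and that group is attached to a benzene ring with a chlorine on the neighbouring ring carbon. The right side is one molecule, `Clc1ccccc1C[c:2]1[cH:1][n:3][n:9][o:8]1`, with a five-membered ring in which C2 is bonded to O8, O8 to N9, N9 to N3, N3 to C1, and C1 back to C2. The formal charges of the left side are absent on the right. C2-C1, triple on the left, is a ring bond on the right; O8-N9 and N9-N3, drawn double on the left, are ring bonds there too.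

Electronic energies in the gas phase are used throughout; a reaction energy is the difference between the separate, relaxed molecules of the two sides; the geometries come from B3LYP-D3(BJ)/def2-SVP and stay the same at both levels. From B3LYP-D3(BJ)/def2-SVP to B3LYP-D3(BJ)/def2-TZVP this step's reaction energy goes from -46.4 kcal/mol to -41.1 kcal/mol: the reaction energy shifts by +5.3 kcal/mol. Over 56 counted steps of this class, the shift has its median at +5.8 kcal/mol; +5.3 kcal/mol to +6.7 kcal/mol holds eight of ten; among those counted, this step lies at the lower end of that span. Given a further step of the class, add 5.8 kcal/mol to its reaction energy at B3LYP-D3(BJ)/def2-SVP to estimate the one at B3LYP-D3(BJ)/def2-TZVP; the margin is 0.9 kcal/mol (how far the span above reaches from its median); such a margin covers the move from one level to the other and says nothing of the error left at the second. Worked on this step, -46.4 kcal/mol plus 5.8 kcal/mol makes -40.6 kcal/mol; the calculation at B3LYP-D3(BJ)/def2-TZVP has -41.1 kcal/mol; 0.5 kcal/mol apart, inside the margin.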